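On and next to the reacting atoms of `Fc1ccccc1[C@H:8]([CH:1]=[CH2:7])[O:2][C:4](C(Cl)(Cl)Cl)=[NH:9]>>Fc1ccccc1/[CH:8]=[CH:1]/[CH2:7][NH:9][C:4](C(Cl)(Cl)Cl)=[O:2]` stand two substituents: an aryl group with fluorine ortho to its point of attachment, on C8, and a trichloromethyl group, on C4. As drawn, from left to right, this step is a [3,3]-sigmatropic rearrangement of an allylic imidate to an amide (the Overman type). The reactant, `[CH2:7]=[CH:1][C@H:8]([O:2][C:4](=[NH:9])C(Cl)(Cl)Cl)c1ccccc1F`, is built around the stereocentre C8, which bears one hydrogen, the aryl group, O2 and a vinyl group whose inner carbon is C1 and whose terminal methylene carbon is C7. O2 links C8 to C4, and C4 is double-bonded to N9, an imine nitrogen carrying one hydrogen. The product, `[O:2]=[C:4]([NH:9][CH2:7]/[CH:1]=[CH:8]/c1ccccc1F)C(Cl)(Cl)Cl`, is an amide of trichloroacetic acid whose nitrogen N9 bears an alkenyl chain, with the aryl group at the far end of that chain, on C8. Between the two structures, the N9-C7 bond forms and the O2-C8 bond breaks. C4-O2 rises to a double bond, the carbonyl group of the amide, while N9-C4 drops to a single bond. In the chain, C8-C1 rises to a double bond, drawn trans, and C1-C7 drops to a single bond. The stereocentre at C8 is lost, and C7 becomes a methylene carbon between C1 and N9. At the saddle point the reacting atoms form a ring of six atoms, in a chair. Each barrier stands above the reactant at its lowest located minimum; every barrier here is an electronic energy at B3LYP-D3(BJ)/def2-SVP; a solvent model enters by single points alone, on the geometries optimised in the gas phase. For this step the calculation gives a barrier of 27.0 kcal/mol in the gas phase and of 25.0 kcal/mol in a conductor-like polarizable continuum model of toluene: a change of -2.0 kcal/mol. Looking at all 395 counted steps of this class, the barrier shifts by a median of -1.0 kcal/mol, in eight of ten steps by -1.7 kcal/mol to -0.2 kcal/mol; this step, itself counted, lies below that span. Where a further step of this class comes in, its barrier in the gas phase less 1.0 kcal/mol stands for the one in the conductor-like model of toluene, the margin being 0.8 kcal/mol, the farthest that the span runs from its median; the margin takes up the spread of the shift: how near a continuum model comes to a real solvent is another matter; with 0.8 kcal/mol of margin on 1.0 kcal/mol, eight cases of ten share the sign of the shift, while its size runs from -1.7 kcal/mol to -0.2 kcal/mol. On the present step 27.0 kcal/mol less 1.0 kcal/mol comes out at 26.0 kcal/mol; the calculation in the conductor-like model of toluene gives 25.0 kcal/mol; the gap, 1.0 kcal/mol, lies outside the margin; the barrier in the gas phase, left as it is, lies 2.0 kcal/mol from the value computed in the conductor-like model of toluene.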